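`CCC[C:5]1=[C:2](C(F)(F)F)[CH2:1][S:8](=O)(=O)[CH2:6]1`

Two bonds have to break, C1-S8 and C6-S8, and three carbon-carbon bonds have to change their order, C1-C2, C5-C6 and C2-C5, in `CCC[C:5]1=[C:2](C(F)(F)F)[CH2:1][S:8](=O)(=O)[CH2:6]1>>CCC[C:5]([C:2](C(F)(F)F)=[CH2:1])=[CH2:6].O=[S:8]=O`. The step drawn here, read from left to right, is a cheletropic loss of sulfur dioxide from a 3-sulfolene to a diene.

The reactant, `CCC[C:5]1=[C:2](C(F)(F)F)[CH2:1][S:8](=O)(=O)[CH2:6]1`, is a five-membered ring of four carbons and one sulfur. S8 carries two oxygens, each doubly bonded, and stands between two methylene groups, C1 and C6. Each of those two carbons holds two hydrogens and bears no other substituent. The ring double bond runs between C2 and C5, the pair of ring carbons opposite S8. C2 is bonded to C1 and bears the trifluoromethyl group, with its three fluorines on one carbon. C5 is bonded to C6 and bears an unbranched propyl chain. The two ends of the double bond carry different groups, so C1 and C6 are different carbons as drawn: C1 stands next to the carbon with the trifluoromethyl group, and C6 next to the carbon with the propyl chain.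

C1-S8 breaks, C6-S8 breaks, and S8 departs with its two oxygens as sulfur dioxide, `O=S=O`. The bonds inside the propyl chain and the trifluoromethyl group stay as drawn. What remains is the open-chain diene `[CH2:6]=[C:5](CCC)[C:2](=[CH2:1])C(F)(F)F`: C1-C2 rises to a double bond, C5-C6 rises to a double bond, and C2-C5 drops to a single bond. C1 and C6 are now terminal methylene ends, C2 keeps the trifluoromethyl group, and C5 keeps the propyl chain.

Geometries from B3LYP-D3(BJ)/def2-SVP; on them electronic energies in the gas phase, barriers from the reactant at its lowest located minimum. This step's barrier is 21.3 kcal/mol at B3LYP-D3(BJ)/def2-SVP and 26.4 kcal/mol at B3LYP-D3(BJ)/def2-TZVP: it moves by +5.1 kcal/mol. Over 477 steps of the class, computed alike, that change has a median of +5.2 kcal/mol; its middle eight tenths run from +3.7 kcal/mol to +6.3 kcal/mol: this step lies inside that span. The barrier at B3LYP-D3(BJ)/def2-SVP with the class's median added came within 1.5 kcal/mol of the barrier at B3LYP-D3(BJ)/def2-TZVP in eight of ten or more of these steps: allow for as much on a next step of the class. On this step itself 21.3 kcal/mol with the median added gives 26.5 kcal/mol, 0.1 kcal/mol from the 26.4 kcal/mol at B3LYP-D3(BJ)/def2-TZVP: within that allowance. With the geometries unchanged, a better level, ωB97M-V/def2-TZVP, gives this step a barrier of 35.0 kcal/mol.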